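`c1nc(c[c:6]c1OC[CH:8]=[CH2:4])SC[C@H](N)C(N[C@H](C(=O)O)[C@H]1O[C@@H](n2ccc(=O)[nH]c2=O)[C@H](O)[C@@H]1O)=O`

Bonds to sort out: C4-C6 and C4-C8, in the reaction as drawn: `c1nc(c[c:6]c1OC[CH:8]=[CH2:4])SC[C@H](N)C(N[C@H](C(=O)O)[C@H]1O[C@@H](n2ccc(=O)[nH]c2=O)[C@H](O)[C@@H]1O)=O>>C([C@H](CSc1ncc2OC[CH:8][CH2:4][c:6]2c1)N)(N[C@H](C(O)=O)[C@H]1O[C@H]([C@H](O)[C@@H]1O)n1ccc(=O)[nH]c1=O)=O`

C4-C6 is the new bond. C4-C8 becomes a single bond. Nothing else changes in the drawn connectivity.

The step is an attack of an aryl radical on an allyl group that closes a six-membered ring.

Now the groups around the reacting atoms. In the reactant, C6 is the radical carbon of the pyridine ring. One of its ring neighbours carries the oxygen of the allyl ether. That oxygen is bonded to a methylene group, which is bonded to C8, and C4 is the terminal methylene of the double bond. The sulfur side chain bearing the nucleoside sits on the ring carbon next to the ring nitrogen, one ring carbon away from C6. In the product, C4 sits between C6 and C8, and C8 carries the radical.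

Open questions: how close do C4 and C6 come at the transition state? What does C4-C8 look like there? What is the barrier, and where does the step finish?

The saddle-point geometry has C4-C6 measuring 2.35 Å in the transition state, next to C4-C8 measuring 1.34 Å at the saddle. For reference, the computation shows C4-C8 of length 1.32 Å at the reactant end. On the other side sit C4-C6 measuring 1.51 Å at the product end and C4-C8 measuring 1.48 Å at the path's product end.

On to the energies: barriers start from the reactant-side minimum, in gas-phase electronic energy. Both geometries and energies are those of a neural network potential named OrbMol v2. The computation shows a barrier that comes to 4.4 kcal/mol. For the step as a whole, there is a reaction energy of -40.1 kcal/mol between the path's two minima. The barrier belongs to one initial conformer. The potential imitates ωB97M-V/def2-TZVPD.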